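In the reactant `[H]/N=C(/N)[N+:9](N)([O-:4])[CH2:2]C` the nitrogen N9 is drawn with a formal positive charge and four substituents: the oxygen O4, which is drawn with the formal negative charge, an amino group, the carbon of an amidine unit, and the methylene carbon C2 of an ethyl group. C2 itself carries two hydrogen atoms and a methyl group. O4 has N9 as its only neighbour. In the product `[H]/N=C(/N)[N:9](N)[O:4][CH2:2]C` both formal charges are gone, N9 keeps the amino group, the amidine carbon and O4, and the ethyl group is attached to O4. The labelled equation `[H]/N=C(/N)[N+:9](N)([O-:4])[CH2:2]C>>[H]/N=C(/N)[N:9](N)[O:4][CH2:2]C` shows what this requires. The bond C2-N9 breaks. The bond C2-O4 forms. The link between N9 and O4 is drawn single on both sides, so the ethyl group passes from one atom of this pair to its direct neighbour, and the three atoms C2, N9 and O4 carry the whole event.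

Three questions are open. How high does the energy stand while C2 is held between N9 and O4? Where on the way does the transition state lie? How do the two changing bonds share the path?

Two conventions are needed to follow the answers. For the bonds, charges are IAO charges and bond orders are Wiberg bond orders in the IAO basis. For the energies, energies are given in electronic energy at B3LYP-D3(BJ)/def2-SVP in the gas phase, unless something else is named, and a barrier is counted from the minimum at the reactant end of the path.

The path is followed from the reactant end. The thing to look at is the position of C2 relative to its two partners, read from both distances and both bond orders at once. In the calculation, at 25% of the stretch of the path in which the bonds change the electronic energy at B3LYP-D3(BJ)/def2-SVP in the gas phase is 57.7 kcal/mol above the minimum at the reactant end of the path, with C2-O4 at 2.00 Å (bond order 0.24), C2-N9 at 1.83 Å (0.54).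

The next matter is the location of the saddle point on this stretch, and the calculation shows that the transition state lies at 32% of the stretch of the path in which the bonds change. By another criterion, judged by how far the bond changes have come, the transition state is central. The height of this point is a barrier in electronic energy above the minimum at the reactant end of the path at B3LYP-D3(BJ)/def2-SVP in the gas phase that comes to 58.5 kcal/mol. A single-point energy on the same geometries gives a barrier in electronic energy above the minimum at the reactant end of the path at ωB97M-V/def2-TZVP//B3LYP-D3(BJ)/def2-SVP in the gas phase that comes to 59.4 kcal/mol.

The sharing of the path between the two bonds is described by the point at which each has gone through the middle of its own change. For the bond to nitrogen, C2-N9 reaches half of its change at 32% of the stretch of the path in which the bonds change. For the bond to oxygen, C2-O4 reaches half of its change at 44% of that stretch. As to the overall form of the profile, the path runs in one stage.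

What remains is the product side of the saddle point. There the same three atoms are inspected again: the distance of C2 from N9, its distance from O4, the two bond orders, and the energy that still separates the structure from the reactant minimum. On this side of the path, at 79% of the stretch of the path in which the bonds change the electronic energy at B3LYP-D3(BJ)/def2-SVP in the gas phase is 35.2 kcal/mol above the minimum at the reactant end of the path, with C2-O4 at 1.75 Å (bond order 0.81), C2-N9 at 2.04 Å (0.06).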